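We start with the bonds, and the step that holds them goes on the board: `C[Si](C)(C)C[C:9]1=[C:6](C#N)[C:8](=[O:1])[C:5](=[O:3])[O:10]1>>C[Si](C)(C)C[C:9]([C:6](C#N)=[C:8]=[O:1])=[O:10].[C-:5]#[O+:3]`. O10-C5 breaks and C5-C8 breaks, and the drawing joins no two atoms that were apart. On the left we have a ring of five atoms: O10, C5, C8, C6 and C9. O3 is the carbonyl oxygen on C5 and O1 is the carbonyl oxygen on C8, while C6 carries the cyano group and C9 carries the trimethylsilylmethyl group. On the right, C5 and O3 stand apart as carbon monoxide, `[C-]#[O+]`. C5-O3 rises to a triple bond, O10-C9 rises to a double bond, C8-C6 rises to a double bond, and C6-C9 drops to a single bond, which leaves the open chain `C[Si](C)(C)CC(=O)C(=C=O)C#N`. As drawn, from left to right, this step is a loss of carbon monoxide from a furan-2,3-dione to an alpha-oxoketene.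

Two questions stand open. How high is the saddle point between these structures, and how far apart do the numbers stand from one level of theory to another?

We take the geometries of the saddle point and of the minima on both sides from one optimisation at B3LYP-D3(BJ)/def2-SVP, and every other level is a single point on those geometries. For the numbers to come, here the level is B3LYP-D3(BJ)/def2-SVP in the gas phase, energies are told in electronic energy and a barrier is measured from the reactant at its lowest located minimum, save where something else is named. Our starting number is a barrier that comes to 29.0 kcal/mol above the reactant at its lowest located minimum, in electronic energy at B3LYP-D3(BJ)/def2-SVP in the gas phase. The two ends of the step stand apart by a reaction energy that comes to 24.8 kcal/mol between the separate, relaxed molecules of the two sides, in electronic energy at B3LYP-D3(BJ)/def2-SVP in the gas phase.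

The next level on the board is B3LYP/6-31G(d). We write down a barrier that comes to 28.4 kcal/mol above the reactant at its lowest located minimum, in electronic energy at B3LYP/6-31G(d)//B3LYP-D3(BJ)/def2-SVP in the gas phase. For the two sides of the step we note a reaction energy that comes to 21.7 kcal/mol between the separate, relaxed molecules of the two sides, in electronic energy at B3LYP/6-31G(d)//B3LYP-D3(BJ)/def2-SVP in the gas phase. With B3LYP-D3(BJ)/def2-SVP as the reference, B3LYP/6-31G(d)//B3LYP-D3(BJ)/def2-SVP moves the barrier, counted from the reactant at its lowest located minimum, by no more than 0.6 kcal/mol, in electronic energy in the gas phase: the two values count as about the same.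

Now come three levels that share a functional and differ in basis set, taken in turn. The first of them offers a barrier that comes to 33.5 kcal/mol above the reactant at its lowest located minimum, in electronic energy at ωB97X-D/def2-SVP//B3LYP-D3(BJ)/def2-SVP in the gas phase. Beside it on the board goes a reaction energy that comes to 25.3 kcal/mol between the separate, relaxed molecules of the two sides, in electronic energy at ωB97X-D/def2-SVP//B3LYP-D3(BJ)/def2-SVP in the gas phase. With B3LYP-D3(BJ)/def2-SVP as the reference, ωB97X-D/def2-SVP//B3LYP-D3(BJ)/def2-SVP gives a barrier, counted from the reactant at its lowest located minimum, that is 4.5 kcal/mol higher, in electronic energy in the gas phase.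

The second of the three carries a barrier that comes to 29.1 kcal/mol above the reactant at its lowest located minimum, in electronic energy at ωB97X-D/6-311+G(d,p)//B3LYP-D3(BJ)/def2-SVP in the gas phase. Its two sides are separated by a reaction energy that comes to 18.4 kcal/mol between the separate, relaxed molecules of the two sides, in electronic energy at ωB97X-D/6-311+G(d,p)//B3LYP-D3(BJ)/def2-SVP in the gas phase. With B3LYP-D3(BJ)/def2-SVP as the reference, ωB97X-D/6-311+G(d,p)//B3LYP-D3(BJ)/def2-SVP moves the barrier, counted from the reactant at its lowest located minimum, by no more than 0.1 kcal/mol, in electronic energy in the gas phase: the two values count as about the same.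

The third brings us to a barrier that comes to 30.1 kcal/mol above the reactant at its lowest located minimum, in electronic energy at ωB97X-D/def2-TZVP//B3LYP-D3(BJ)/def2-SVP in the gas phase. Next to that we put a reaction energy that comes to 19.0 kcal/mol between the separate, relaxed molecules of the two sides, in electronic energy at ωB97X-D/def2-TZVP//B3LYP-D3(BJ)/def2-SVP in the gas phase. With B3LYP-D3(BJ)/def2-SVP as the reference, ωB97X-D/def2-TZVP//B3LYP-D3(BJ)/def2-SVP gives a barrier, counted from the reactant at its lowest located minimum, that is 1.1 kcal/mol higher, in electronic energy in the gas phase.

The remaining level on our list is PBE0-D3(BJ)/def2-TZVP. For the saddle point we now have a barrier that comes to 33.7 kcal/mol above the reactant at its lowest located minimum, in electronic energy at PBE0-D3(BJ)/def2-TZVP//B3LYP-D3(BJ)/def2-SVP in the gas phase. The two ends of the step are separated by a reaction energy that comes to 27.7 kcal/mol between the separate, relaxed molecules of the two sides, in electronic energy at PBE0-D3(BJ)/def2-TZVP//B3LYP-D3(BJ)/def2-SVP in the gas phase. With B3LYP-D3(BJ)/def2-SVP as the reference, PBE0-D3(BJ)/def2-TZVP//B3LYP-D3(BJ)/def2-SVP gives a barrier, counted from the reactant at its lowest located minimum, that is 4.7 kcal/mol higher, in electronic energy in the gas phase.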